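A: The step as drawn: `c1([C@](Nc2ccccc2)(C)NN)[c:2]([O-:3])c2c(cccc2)n(c1=O)C.[CH3:5][Cl:1]>>c12n(C)c(=O)c([C@@](Nc3ccccc3)(NN)C)[c:2]([O:3][CH3:5])c2cccc1.[Cl-:1]`. O3 carries the negative charge and sits on C2, a ring carbon. The ring carbon next to C2 bears a carbon with a methyl group, a hydrazinyl group and an anilino group. Its other ring neighbour is a carbonyl carbon, and the ring nitrogen carries a methyl group. C5 is a methyl carbon whose one heavy neighbour is Cl1.

B: Which bonds change as drawn?

A: O3-C5 forms and C5-Cl1 breaks.

What happens here is an SN2 attack on an alkyl halide by an aryloxide.

B: How large is the barrier? Is it one number, and which kind of energy does it use?

A: One convention to begin with: barriers start from the isolated molecules, as gas-phase electronic energy, unless noted. Both geometries and energies stem from a neural network potential named OrbMol v2. The saddle point has a barrier of 16.0 kcal/mol, in electronic energy, above the separated molecules. The barrier rests on a single starting conformer.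

B: And when thermal terms enter?

A: The barrier counted from the separate molecules goes up by 12.2 kcal/mol as free energy (Grimme's treatment of low modes, 298 K, 1 atm) replaces electronic energy. The step then carries a barrier of 28.2 kcal/mol, in free energy, above the isolated molecules.

B: What does the treatment of low modes do?

A: Each vibration's entropy is taken between that of an oscillator and that of a free rotor, and the softer the vibration, the closer to the rotor.

B: Now the zero. Two partners can be counted apart or in contact with each other. How far do those two zeros lie from one another?

A: The electronic barrier is 7.5 kcal/mol higher from the partners' complex than from the isolated molecules. The same saddle point has a barrier of 23.5 kcal/mol, in electronic energy, above the complex of both partners.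

B: And in free energy?

A: There the saddle point has a barrier of 25.5 kcal/mol, in free energy, above the two partners' complex. The potential approximates ωB97M-V with def2-TZVPD.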